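When the group on the methylene carbon attached to an alkyne is exchanged, what happens to the addition of `CSO` across the triple bond? One reaction, with the (trimethylsilyl)methyl group, is drawn `C[Si](C)(C)CC[C:6]#[CH:7].C[S:3][OH:5]>>C[Si](C)(C)CC[C:6](=[CH2:7])[S@@:3](C)=[O:5]`, and the other, with the 2-fluorophenyl group, is drawn `Fc1ccccc1C[C:6]#[CH:7].C[S:3][OH:5]>>C[S@:3]([C:6](Cc1ccccc1F)=[CH2:7])=[O:5]`. In both, the terminal alkyne carbon C7 takes up H5 from the oxygen O5, the internal alkyne carbon C6 takes up the sulfur S3, and O5 stays on S3 as the oxygen of a sulfoxide. Three bonds are involved: C7-H5 forms, C6-S3 forms and O5-H5 breaks. C7-C6 is drawn triple in the reactant and double in the product, and S3-O5 goes from single to double.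

The sulfur partner is common to both reactions. In `[CH:7]#[C:6]CC[Si](C)(C)C` the methylene carbon on C6 carries the (trimethylsilyl)methyl group, and in `[CH:7]#[C:6]Cc1ccccc1F` the same methylene carbon carries the 2-fluorophenyl group. The changed group is bonded to no atom that gains or loses a bond, and one methylene carbon lies between it and C6. Does a change at that distance reach the barrier? Do the bonds at the transition state stand at another stage of their change? Does the energy of the whole step shift?

Unless something else is named, an energy here is an electronic energy at ωB97M-V/def2-TZVP on geometries from B3LYP-D3(BJ)/def2-SVP in the gas phase, and a barrier is counted from the complex of the two partners. Between the two alkynes, going from the 2-fluorophenyl member to the (trimethylsilyl)methyl member raises the barrier in electronic energy above the complex of the two partners at ωB97M-V/def2-TZVP//B3LYP-D3(BJ)/def2-SVP in the gas phase by 1.3 kcal/mol, from 18.9 kcal/mol to 20.2 kcal/mol.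

The changed group stands on the C6 side of the alkyne, and the next bond to ask about is C6-S3. How far has it come at each transition state, and how far have C7-H5 and O5-H5, the two bonds that share H5? Bond orders are Wiberg bond orders in the IAO basis and charges are IAO charges, at B3LYP-D3(BJ)/def2-SVP. Bond by bond and atom by atom, the two members are about the same in the share of its change in bond order that C7-H5 has made, the share of its change in bond order that C6-S3 has made, the share of its change in bond order that O5-H5 has made, the charge on C7, the charge on C6, the charge on S3, the charge on O5 and the charge on H5, all at the transition state. Within each member, does H5 part from O5 ahead of its arrival at C7? In the transfer of H5, O5-H5 and C7-H5 are about equally far along at the transition state of the 2-fluorophenyl member, and O5-H5 and C7-H5 are about equally far along at the transition state of the (trimethylsilyl)methyl member.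

Where does the step end? Each product carries the sulfinyl group on C6 and a terminal methylene at C7. The reaction energy in electronic energy between the minima at the two ends of the path at ωB97M-V/def2-TZVP//B3LYP-D3(BJ)/def2-SVP in the gas phase for the (trimethylsilyl)methyl member, -23.3 kcal/mol, is higher than that for the 2-fluorophenyl member, -25.5 kcal/mol. The energies belonging to the optimised geometries themselves give a 16.1 kcal/mol barrier in electronic energy above the complex of the two partners at B3LYP-D3(BJ)/def2-SVP in the gas phase for the 2-fluorophenyl member and a 17.2 kcal/mol barrier in electronic energy above the complex of the two partners at B3LYP-D3(BJ)/def2-SVP in the gas phase for the (trimethylsilyl)methyl member.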